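What does the drawing fix, and what does it leave open? In `CC(C)C[C:3]1=[CH:4][C@@H:9](C)[S:6](=O)(=O)[CH2:2]1>>CC(C)C[C:3](/[CH:4]=[CH:9]\C)=[CH2:2].O=[S:6]=O` the five-membered ring holds S6, with its two oxygens, between C2 and C9. C9 bears a methyl group, C2 is a methylene group with no substituent, and C3 bears the isobutyl group. C4, joined to C3 by the ring double bond, carries only a hydrogen. Two bonds break, C2-S6 and C9-S6. C9-C4 rises to a double bond, C3-C2 rises to a double bond, and C4-C3 drops to a single bond. As drawn, from left to right, this step is a cheletropic loss of sulfur dioxide from a 3-sulfolene to a diene.

What might the structures alone suggest about the height of this step? From the structures one would expect the methyl on C9 to weaken C9-S6 slightly and to lower the barrier a little. The forecaster reasoned that both carbon-sulfur bonds would have to lengthen on the way to the saddle point, and that this stretching should set the height of the barrier. The forecaster argued that two carbon-sulfur bonds would be traded for conjugation in the diene and for the relaxation of free sulfur dioxide. In electronic energy the cleavage should outweigh that gain, so the step was expected to run uphill. The forecaster judged that substitution would not reduce that climb greatly.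

How high is the saddle point, and measured how? The level is ωB97M-V/def2-TZVP//B3LYP-D3(BJ)/def2-SVP in the gas phase and the energies are given in electronic energy, unless something else is named; a barrier is counted from the reactant at its lowest located minimum. For the step as drawn, the calculation arrives at a 39.3 kcal/mol barrier in electronic energy above the reactant at its lowest located minimum at ωB97M-V/def2-TZVP//B3LYP-D3(BJ)/def2-SVP in the gas phase. The blind forecast of 32.0 kcal/mol for the barrier in electronic energy above the reactant at its lowest located minimum at ωB97M-V/def2-TZVP//B3LYP-D3(BJ)/def2-SVP in the gas phase lies 7.3 kcal/mol under the calculated value.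

Is that the one height to quote? Each kind of energy has its own entry. With the vibrations brought in, the first is a 37.2 kcal/mol barrier in electronic energy with zero-point energy above the reactant at its lowest located minimum at ωB97M-V/def2-TZVP//B3LYP-D3(BJ)/def2-SVP in the gas phase. For the enthalpy the calculation has a 37.6 kcal/mol barrier in enthalpy above the reactant at its lowest located minimum at ωB97M-V/def2-TZVP//B3LYP-D3(BJ)/def2-SVP in the gas phase. The free energy comes as a 36.3 kcal/mol barrier in free energy (harmonic, 1 atm) above the reactant at its lowest located minimum at ωB97M-V/def2-TZVP//B3LYP-D3(BJ)/def2-SVP in the gas phase, and at the other standard state as a 36.3 kcal/mol barrier in free energy (harmonic, 1 M) above the reactant at its lowest located minimum at ωB97M-V/def2-TZVP//B3LYP-D3(BJ)/def2-SVP in the gas phase. What of the softest vibrations? The treatment after Grimme places the entropy of each vibration between that of a harmonic oscillator and that of a free rotor, the softer the vibration the closer to the rotor, while zero-point energy and enthalpy stay harmonic. With that treatment the calculation reaches a 36.4 kcal/mol barrier in free energy (low modes after Grimme, 1 atm) above the reactant at its lowest located minimum at ωB97M-V/def2-TZVP//B3LYP-D3(BJ)/def2-SVP in the gas phase, and at the other standard state a 36.4 kcal/mol barrier in free energy (low modes after Grimme, 1 M) above the reactant at its lowest located minimum at ωB97M-V/def2-TZVP//B3LYP-D3(BJ)/def2-SVP in the gas phase.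

From where else can the count start? The path itself supplies a second zero, which carries a 39.0 kcal/mol barrier in electronic energy above the minimum at the reactant end of the path at ωB97M-V/def2-TZVP//B3LYP-D3(BJ)/def2-SVP in the gas phase.

And where does the step lead? One answer is a reaction energy in electronic energy between the minima at the two ends of the path at B3LYP-D3(BJ)/def2-SVP in the gas phase that comes to 5.9 kcal/mol. Another is a reaction energy in electronic energy between the minima at the two ends of the path at ωB97M-V/def2-TZVP//B3LYP-D3(BJ)/def2-SVP in the gas phase that comes to 19.2 kcal/mol. A third is a reaction energy in electronic energy between the separate, relaxed molecules of the two sides at ωB97M-V/def2-TZVP//B3LYP-D3(BJ)/def2-SVP in the gas phase that comes to 23.4 kcal/mol. The blind forecast of 14.0 kcal/mol for the reaction energy in electronic energy between the separate, relaxed molecules of the two sides at ωB97M-V/def2-TZVP//B3LYP-D3(BJ)/def2-SVP in the gas phase lies 9.4 kcal/mol under the calculated value.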